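I read the drawing: `C=[C:5]1CN[CH:3]([NH2:4])[CH2:7]1>>C=[C:5](CN[CH:3]=[CH2:7])[NH2:4]`. What sits on the reacting atoms? C3 is a ring carbon, and it carries the amino group, N4. The ring nitrogen is also bonded to C3. C7 is a ring methylene between C3 and C5. C5 carries the exocyclic methylene. The ring has five atoms.

Now the bonds. C5-N4 forms. C5-C7 breaks. N4-C3 breaks. C3-C7 rises to a double bond. So one bond forms and two break. The amino group moves from C3 to C5, and the ring opens. At the transition state the reacting atoms form a ring of four atoms.

What would one expect from these structures alone? The forecaster reasoned that a shift of the amino group coupled to ring cleavage had no good orbital pathway for a smooth motion. It expected a barrier in the range of formally forbidden thermal pericyclic steps. The forecaster mistook N4 for the only nucleophilic handle, though the ring nitrogen is nucleophilic too, and thought that the alkene on C5 was the only acceptor within reach. It expected N4 to lean toward C5 before anything else happened. The breaking of N4-C3 and C5-C7 should trail that contact. The forecaster concluded that the single transition state would sit near the middle of the path. It concluded that the path would run in two distinct stages through one saddle.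

I take those questions along the path. I fix two conventions now. For the energies, barriers are counted from the minimum at the reactant end of the path; unless something else is named they are given in electronic energy, in the gas phase, at B3LYP-D3(BJ)/def2-SVP. For the bonds, the charges are IAO charges and the bond orders are of Wiberg's kind, in the IAO basis.

I look at C5-N4 now. At 3% of the stretch of the path in which the bonds change the electronic energy at B3LYP-D3(BJ)/def2-SVP in the gas phase is 41.4 kcal/mol above the minimum at the reactant end of the path, with C5-N4 at 2.07 Å (bond order 0.13), C5-C7 at 1.64 Å (0.95), N4-C3 at 1.45 Å (0.99). Next I look at C5-C7. At 34% of that stretch the energy is 84.2 kcal/mol, with C5-N4 at 1.59 Å (bond order 0.77), C5-C7 at 2.05 Å (0.50), N4-C3 at 1.52 Å (0.88).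

Where does the transition state lie? The transition state comes at 34% of the stretch of the path in which the bonds change. The blind forecast that the transition state would be central holds: judged by how far the bond changes have come at the transition state, 43% on average (under 40% early, over 60% late), the transition state is central; the per cent of the stretch says where it lies on the way, which is another measure.

How high is that saddle? The calculation shows a barrier in electronic energy above the minimum at the reactant end of the path at ωB97M-V/def2-TZVP//B3LYP-D3(BJ)/def2-SVP in the gas phase that comes to 85.5 kcal/mol. Beside it stands a barrier in electronic energy above the minimum at the reactant end of the path at B3LYP-D3(BJ)/def2-SVP in the gas phase that comes to 84.2 kcal/mol. The blind forecast of 52.0 kcal/mol for the barrier in electronic energy above the minimum at the reactant end of the path at B3LYP-D3(BJ)/def2-SVP in the gas phase came out 32.2 kcal/mol too low.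

Do the bonds change together or one after the other? The blind forecast that C5-N4 would change before N4-C3 along the path holds: along the path C5-N4 changes before N4-C3. Now C5-C7 against N4-C3. Along the path C5-C7 changes before N4-C3. I want the places on the path. C5-N4 is half changed at 25% of the stretch of the path in which the bonds change. N4-C3 is half changed at 69% of that stretch.

How many stages? The blind forecast that the path would run in two stages does not hold: along the path the bonds change in one stage.

What remains? The point at 34% of the stretch of the path in which the bonds change is not the path's end: its energy stands 81.0 kcal/mol above the minimum at the product end of the path. The calculation gives a 3.2 kcal/mol reaction energy in electronic energy between the minima at the two ends of the path at B3LYP-D3(BJ)/def2-SVP in the gas phase.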